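In `CC(=O)/[CH:1]=[CH:2]/[CH2:6][SiH3:4]>>CC(=O)[C@H:1]([CH:2]=[CH2:6])[SiH3:4]` the acetyl group sits on C1, and C1 is joined by a double bond to C2. C2 carries one hydrogen and is bonded to C6, a methylene carbon. C6 bears the silyl group through Si4, and Si4 carries three hydrogens. So the chain of three carbons C1, C2, C6 has the acetyl group at one end and the silyl group at the other.

Where does silicon end up? On the right of the arrow Si4 stands on C1, the carbon that also bears the acetyl group, and C6 has become a terminal methylene end. The silyl group has therefore passed from one end of the chain to the other, and C2 is the carbon in the middle.

Which bonds must change? One bond to silicon forms and one breaks: Si4-C1 forms, and Si4-C6 breaks. The carbon chain swaps the place of its double bond: C6-C2 rises to a double bond, and C2-C1 drops to a single bond. All four changes belong to the same step, and in its transition state the carbonyl group of the acetyl unit is s-cis to the reacting C2-C1 bond.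

What stays as it was? The carbonyl group and the methyl group of the acetyl unit are drawn alike on both sides. No atom joins or leaves, so reactant and product are isomers. In the reactant the carbon-carbon double bond stands right next to the carbonyl carbon; in the product C1 stands between the carbonyl carbon and the double bond. C1 then carries four different groups, hydrogen, silyl, acetyl and vinyl, and the product is drawn as one stereoisomer at that carbon.

How high is the barrier to this transfer of silicon? Each number in a solvent rests on single points at the gas-phase geometries, in electronic energy at B3LYP-D3(BJ)/def2-SVP, and is set against the gas phase; the barrier is counted from the minimum at the reactant end of the path; up to 0.5 kcal/mol counts as about the same. For the passage of Si4 from C6 to C1 the calculation gives a barrier of 43.0 kcal/mol in the gas phase.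

In acetonitrile the conductor-like model lowers the barrier by 0.7 kcal/mol and SMD leaves it unchanged to the tenth of a kcal/mol: the second counts as about the same as in the gas phase. In toluene the conductor-like model lowers the barrier by 0.4 kcal/mol and SMD raises it by 0.4 kcal/mol: both count as about the same as in the gas phase. Acetonitrile and toluene leave the barrier about where the other does, 0.3 kcal/mol apart, both in the conductor-like model. C2 stands between C1 and C6 in both structures.

By charge is meant the IAO charge. The labelled atoms are C1, C2, C6 and Si4 as drawn: at them the Si4-C1 bond forms, the Si4-C6 bond breaks, C6-C2 rises to a double bond and C2-C1 drops to a single bond. At the transition state the labelled atoms bear 0.17 e more charge, signs aside, than at the reactant end of the path. Of every 100 steps computed alike whose labelled atoms bear over 0.10 e more charge, signs aside, at the transition state, acetonitrile in the conductor-like model lowers the barrier in 62, leaves it about the same in 21 and raises it in 17: this step is one of the 62 with the lower barrier; in SMD acetonitrile leaves this step's barrier about the same.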